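`COc1ccccc1[SiH2:1][CH2:7][C:3]#[N:2]`

Silicon, Si1, carries two hydrogens, a methylene carbon C7 and one other group. C7 is joined to the cyano carbon C3, whose triple bond runs to N2. For the 2-methoxyphenyl member the reaction as drawn is `COc1ccccc1[SiH2:1][CH2:7][C:3]#[N:2]>>COc1ccccc1[SiH2:1][N:2]=[C:3]=[CH2:7]`. The isopropyl member, `CC(C)[SiH2:1][CH2:7][C:3]#[N:2]`, goes in the same way to `[CH2:7]=[C:3]=[N:2][SiH2:1]C(C)C`. In both, Si1-N2 forms and Si1-C7 breaks.

What differs between the two? Only the group on Si1, the atom at which one bond forms and another breaks: 2-methoxyphenyl in one member, isopropyl in the other. In the aryl group, the methoxy group stands on the ring carbon next to the one bound to silicon.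

What should this change do? The forecaster pictured silicon in an expanded coordination at the transition state, bonded to both C7 and N2. It reasoned that a better acceptor at silicon should lower the barrier. It expected isopropyl to push density onto silicon and weaken it as an acceptor. The forecaster thought the 2-methoxyphenyl group would pull density from silicon through the ring. The ortho oxygen could then donate a lone pair to silicon at the transition state. The forecaster concluded that the aryl member would have the lower barrier by a clear margin.

Unless something else is named, an energy here is an electronic energy at ωB97M-V/def2-TZVP on geometries from B3LYP-D3(BJ)/def2-SVP in the gas phase, and a barrier is counted from the reactant at its lowest located minimum. The blind forecast that the 2-methoxyphenyl member would have the lower barrier does not hold: the barrier in electronic energy above the reactant at its lowest located minimum at ωB97M-V/def2-TZVP//B3LYP-D3(BJ)/def2-SVP in the gas phase for the isopropyl member, 53.3 kcal/mol, is lower than that for the 2-methoxyphenyl member, 56.0 kcal/mol. On the size of the gap, the blind forecast of 2.5 kcal/mol for the gap by which the 2-methoxyphenyl member would lie below the other, both barriers taken in electronic energy above the reactant at its lowest located minimum at ωB97M-V/def2-TZVP//B3LYP-D3(BJ)/def2-SVP in the gas phase, came out 5.2 kcal/mol too large. In the calculation, the barrier in electronic energy above the reactant at its lowest located minimum at ωB97M-V/def2-TZVP//B3LYP-D3(BJ)/def2-SVP in the gas phase of the isopropyl member lies 2.7 kcal/mol below that of the 2-methoxyphenyl member.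

What do the two transition states look like? By bond order is meant the Wiberg bond order in the IAO basis, at B3LYP-D3(BJ)/def2-SVP. The varied group sits on Si1. The bond to ask about now is the one forming at that atom. Si1-N2 at the transition state of the isopropyl member, 2.21 Å, is shorter than that bond at the transition state of the 2-methoxyphenyl member, 2.26 Å.

And the breaking bond? The optimised structures have Si1-C7 at 2.43 Å at the transition state of the 2-methoxyphenyl member and Si1-C7 at 2.46 Å at the transition state of the isopropyl member.

Which of the two bonds is further along in each member? At the transition state of the 2-methoxyphenyl member, Si1-N2 is less advanced than Si1-C7, and Si1-C7 is further along than Si1-N2 at the transition state of the isopropyl member.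

How far has each step come overall? The mean share of their change in bond order that the two forming and breaking bonds have made at the transition state of the 2-methoxyphenyl member, 49%, and that at the transition state of the isopropyl member, 51%, are about the same, and the transition state is central in both members.

How evenly do the two bonds change? The synchronicity at the transition state of the isopropyl member, 0.54, is larger than that at the transition state of the 2-methoxyphenyl member, 0.48.

Where does the step end? The reaction energy in electronic energy between the reactant and the product, each at its lowest located minimum at ωB97M-V/def2-TZVP//B3LYP-D3(BJ)/def2-SVP in the gas phase for the 2-methoxyphenyl member, 10.8 kcal/mol, and that for the isopropyl member, 9.9 kcal/mol, are about the same.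

Finally, for the barriers, the barrier in electronic energy above the reactant at its lowest located minimum at B3LYP-D3(BJ)/def2-SVP in the gas phase for the 2-methoxyphenyl member, 59.2 kcal/mol, is higher than that for the isopropyl member, 56.3 kcal/mol.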